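In `COC(OC)/C(C)=[C:1]1/[CH2:5][C:8](=O)[O:6]1`, the ring atom C1 carries an exocyclic double bond to a carbon that bears a methyl group and a dimethoxymethyl group. Next to C1 sit the methylene carbon C5 and the ring oxygen O6. C8 bears the carbonyl oxygen and links C5 to O6, which closes a four-membered ring. The step is drawn as `COC(OC)/C(C)=[C:1]1/[CH2:5][C:8](=O)[O:6]1>>COC(OC)C(C)=[C:1]=[O:6].O=[C:8]=[CH2:5]`. As drawn, from left to right, this step is a [2+2] cycloreversion of a 4-alkylidene beta-lactone to two ketenes. C5-C1 and C8-O6 break, while C5-C8 and O6-C1 each rise to a double bond. C1 and O6 leave in the substituted ketene `COC(OC)C(C)=C=O`, and C5 and C8 leave in the parent ketene `C=C=O`.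

The forecaster pictured the electron flow as the reverse of a ketene dimerization. It reasoned that the oxygen lone pair could feed directly into the forming carbonyl. The forecaster argued that this should keep the barrier beneath that of a simple cyclobutane fragmentation. It expected a real cost from stretching two ring bonds and from giving up the stabilization of the lactone carbonyl. Opening the four-membered ring was thought to help the reaction energy. The forecaster reasoned that ketenes should be less stable than the ester and alkene they replace. It argued that ketene dimerization runs strongly downhill, so the reverse should be clearly uphill. Conjugation was mistakenly expected to stabilize the substituted ketene to some degree, though its methyl and acetal carbons are both saturated and offer no π system to conjugate with. The acetal was expected to contribute nothing much electronically.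

Unless something else is named, an energy here is an electronic energy at ωB97M-V/def2-TZVP on geometries from B3LYP-D3(BJ)/def2-SVP in the gas phase, and a barrier is counted from the reactant at its lowest located minimum. The calculation finds a barrier in electronic energy above the reactant at its lowest located minimum at ωB97M-V/def2-TZVP//B3LYP-D3(BJ)/def2-SVP in the gas phase that comes to 53.1 kcal/mol. Concerning the barrier, the blind forecast of 50.0 kcal/mol for the barrier in electronic energy above the reactant at its lowest located minimum at ωB97M-V/def2-TZVP//B3LYP-D3(BJ)/def2-SVP in the gas phase came out 3.1 kcal/mol too low.

Zero-point energy is the vibrational energy that a molecule retains even in its lowest vibrational state. Including it yields a barrier in electronic energy with zero-point energy above the reactant at its lowest located minimum at ωB97M-V/def2-TZVP//B3LYP-D3(BJ)/def2-SVP in the gas phase that comes to 50.3 kcal/mol. The next kind of energy brings a barrier in enthalpy above the reactant at its lowest located minimum at ωB97M-V/def2-TZVP//B3LYP-D3(BJ)/def2-SVP in the gas phase that comes to 50.6 kcal/mol. Passing to free energy gives a barrier in free energy (harmonic, 1 atm) above the reactant at its lowest located minimum at ωB97M-V/def2-TZVP//B3LYP-D3(BJ)/def2-SVP in the gas phase that comes to 49.9 kcal/mol. The other standard state gives a barrier in free energy (harmonic, 1 M) above the reactant at its lowest located minimum at ωB97M-V/def2-TZVP//B3LYP-D3(BJ)/def2-SVP in the gas phase that comes to 49.9 kcal/mol. The treatment of the low modes brings a barrier in free energy (low modes after Grimme, 1 atm) above the reactant at its lowest located minimum at ωB97M-V/def2-TZVP//B3LYP-D3(BJ)/def2-SVP in the gas phase that comes to 50.1 kcal/mol. With that treatment, the other standard state gives a barrier in free energy (low modes after Grimme, 1 M) above the reactant at its lowest located minimum at ωB97M-V/def2-TZVP//B3LYP-D3(BJ)/def2-SVP in the gas phase that comes to 50.1 kcal/mol.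

Now the geometries stay and the level changes. With the saddle point and the minima on both sides kept as optimised at B3LYP-D3(BJ)/def2-SVP, the barrier in electronic energy above the reactant at its lowest located minimum in the gas phase comes to 51.5 kcal/mol at B3LYP-D3(BJ)/def2-SVP, 56.1 kcal/mol at PBE0-D3(BJ)/def2-SVP, 52.4 kcal/mol at PBE0-D3(BJ)/def2-TZVP and 53.1 kcal/mol at ωB97M-V/def2-TZVP. Measured against the level of the geometries, in electronic energy in the gas phase, the change from B3LYP-D3(BJ)/def2-SVP to PBE0-D3(BJ)/def2-SVP//B3LYP-D3(BJ)/def2-SVP raises the barrier, counted from the reactant at its lowest located minimum, by 4.6 kcal/mol. In electronic energy in the gas phase, the change from B3LYP-D3(BJ)/def2-SVP to PBE0-D3(BJ)/def2-TZVP//B3LYP-D3(BJ)/def2-SVP moves the barrier, counted from the reactant at its lowest located minimum, by 0.9 kcal/mol, which counts as about the same.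

The step leads to the two ketenes. The path has a 24.7 kcal/mol reaction energy in electronic energy between the minima at the two ends of the path at B3LYP-D3(BJ)/def2-SVP in the gas phase. It also has a 26.8 kcal/mol reaction energy in electronic energy between the minima at the two ends of the path at ωB97M-V/def2-TZVP//B3LYP-D3(BJ)/def2-SVP in the gas phase. The products show a 30.4 kcal/mol reaction energy in electronic energy between the separate, relaxed molecules of the two sides at ωB97M-V/def2-TZVP//B3LYP-D3(BJ)/def2-SVP in the gas phase. The blind forecast of 26.0 kcal/mol for the reaction energy in electronic energy between the separate, relaxed molecules of the two sides at ωB97M-V/def2-TZVP//B3LYP-D3(BJ)/def2-SVP in the gas phase came out 4.4 kcal/mol too low.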